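In `C[Si](C)(C)Oc1cc[c:3](-[c:6]2[n:4][o:2][c:8](=O)[o:7]2)cc1>>C[Si](C)(C)Oc1cc[c:3]([N:4]=[C:6]=[O:7])cc1.O=[C:8]=[O:2]`, C6 bears an aryl group through its bond to C3, and the benzene ring of that group carries a trimethylsilyloxy group para to C3. As drawn, from left to right, this step is a loss of carbon dioxide from a dioxazolone to an isocyanate (the Lossen type).

The starting molecule is neutral, and its heterocycle is a five-membered ring of C6, N4, O2, C8 and O7. Within that ring, C6 stands between N4 and O7, O2 links N4 to C8, and C8 lies between O2 and O7. C8 also carries an exocyclic carbonyl oxygen. The aryl group is the only substituent on the heterocycle besides that carbonyl oxygen, and N4 and O2 bear nothing beyond their ring neighbours. None of the five ring atoms carries a hydrogen. The silyl ether stands on the benzene carbon opposite C3, and none of its bonds changes.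

Three bonds break and one forms. N4-O2 breaks and C8-O7 breaks, so the heterocycle opens at two places and splits into two fragments. C3-C6 breaks and C3-N4 forms, so the aryl group passes from C6 to N4. C6-O7 rises to a double bond. O2-C8 rises to a double bond. The products are two molecules: the aryl isocyanate, with the new linear unit of N4, C6 and O7 on C3, and carbon dioxide, whose carbon C8 bears O2 and the exocyclic oxygen.

Counted from the reactant at its lowest located minimum: electronic energies, gas phase, geometries from B3LYP-D3(BJ)/def2-SVP throughout. This step's barrier is 41.3 kcal/mol at B3LYP-D3(BJ)/def2-SVP and 44.7 kcal/mol at ωB97M-V/def2-TZVP: it moves by +3.4 kcal/mol. For that change the class's median is +3.4 kcal/mol over 132 steps computed alike; eight of ten lie between +2.7 kcal/mol and +4.7 kcal/mol; this step lies inside that span. What to allow for on a next step of this class computed alike: 1.3 kcal/mol around the barrier at B3LYP-D3(BJ)/def2-SVP with the class's median added, as in eight of ten or more of these steps. On this step itself 41.3 kcal/mol with the median added gives 44.7 kcal/mol, 0.0 kcal/mol from the 44.7 kcal/mol at ωB97M-V/def2-TZVP: within that allowance.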